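`C#[C:6][CH2:9][N:4](N)C(=C)C`

Question: for the step below, how far does the barrier depend on the kind of calculation, does the step go with its class, and what is to be allowed for on a next step of that class?

Read off the drawing, N4 carries an amino group and an isopropenyl group, C9 is a methylene carbon between N4 and C6, and C6 is the inner carbon of a terminal alkyne, in the step `C#[C:6][CH2:9][N:4](N)C(=C)C>>C#[C:6][N@+:4](N)(C(=C)C)[CH2-:9]`. The steps of one class all share one pattern of changing bonds between the same elements; in this step a carbon-nitrogen bond forms and a carbon-carbon bond breaks; the members are steps that start from one molecule, taken from two public data sets and computed anew. The sorting looks at the changing bonds and at which of them share an atom, at nothing beyond in the molecule; the members hold up to 10 non-hydrogen atoms.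

The reactant is an uncharged hydrazine in which N4 has three substituents, one of them the second nitrogen. N4 and C6 have no bond to each other in this structure; C9 is the one atom that links them. The two changing bonds share C6: C9-C6 breaks and N4-C6 forms in the same step, and C6 takes its terminal alkyne partner along. In the product, C6 is bonded to N4 in place of C9. N4 now has four different substituents, a formal positive charge and a defined configuration. C9 has N4 as its only neighbour other than hydrogen and bears a formal negative charge.

Electronic energies in the gas phase, barriers from the minimum at the reactant end of the path; both levels on geometries from B3LYP-D3(BJ)/def2-SVP. Between B3LYP-D3(BJ)/def2-SVP and ωB97M-V/def2-TZVP this step's barrier moves by +0.4 kcal/mol: from 93.3 kcal/mol to 93.7 kcal/mol. Eight of ten of the 297 steps of its class computed alike show a move between -5.2 kcal/mol and +5.7 kcal/mol, with a median of -1.9 kcal/mol: this step lies inside that span. The class's median move, -1.9 kcal/mol, is smaller than the allowance, so it is the allowance that counts; what carries over to a next step computed alike is the barrier at B3LYP-D3(BJ)/def2-SVP plus the class's median, with an allowance of 7.6 kcal/mol, as an estimate of the barrier at ωB97M-V/def2-TZVP: in the class itself that held for eight of ten or more of the steps. Left as it stands, this step's 93.3 kcal/mol at B3LYP-D3(BJ)/def2-SVP lies 0.4 kcal/mol from its barrier at ωB97M-V/def2-TZVP; adding the median gives 91.4 kcal/mol and leaves 2.3 kcal/mol: within the allowance; on this step the median added makes the miss larger, not smaller. This step is itself among the 297 steps counted.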